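Groups at the reacting carbons in `c1coc(N2[CH2:7][CH:8]=[CH:4][CH2:1]2)c1>>c1coc(-n2[cH:7][cH:8][cH:4][cH:1]2)c1.[H][H]`: C7 and C1 are methylene carbons, two hydrogens each, and both are bonded to the ring nitrogen. The step drawn here, read from left to right, is a loss of dihydrogen from a five-membered ring (a 1,4-elimination across the ring). The reactant is a five-membered ring of one nitrogen and four carbons with one carbon-carbon double bond; its nitrogen carries a furan ring, attached through the furan carbon next to the oxygen. C8 and C4 are the double-bonded pair, each with one hydrogen, C8 bonded to C7 and C4 bonded to C1. The product side has two separate molecules: a pyrrole with the furan ring on its nitrogen, and dihydrogen. Bonds to hydrogen: H7-C7 and C1-H1 break, and H7-H1 is the new bond, made from two hydrogens that start on different carbons with the ring nitrogen between those carbons. In the pyrrole, C7 and C1 each carry one hydrogen. Carbon skeleton as drawn: C7-C8 rises to a double bond, C4-C1 rises to a double bond, and C8-C4 drops to a single bond. Electronic energies in the gas phase are used throughout; only the level of the energy changes: the geometries are those of B3LYP-D3(BJ)/def2-SVP; a reaction energy is the difference between the separate, relaxed molecules of the two sides. This step's reaction energy is 8.8 kcal/mol at B3LYP/def2-SVP and 10.4 kcal/mol at B3LYP-D3(BJ)/def2-SVP: a shift of +1.6 kcal/mol. In this class, with 210 steps counted, the median shift is +1.7 kcal/mol and eight of ten fall between +1.4 kcal/mol and +2.1 kcal/mol; among those counted, this step lies inside that span. As to a further step of the class, the class's rule gives its reaction energy at B3LYP-D3(BJ)/def2-SVP as the one at B3LYP/def2-SVP plus 1.7 kcal/mol, give or take 0.4 kcal/mol (how far the span above reaches from its median); such a margin covers the move from one level to the other and says nothing of the error left at the second. Worked on this step, 8.8 kcal/mol plus 1.7 kcal/mol makes 10.5 kcal/mol; at B3LYP-D3(BJ)/def2-SVP the calculation gives 10.4 kcal/mol, 0.1 kcal/mol away, inside the margin.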